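At what point of its path does the saddle point of the step `c1ccc([C:9]([CH:2]=[C:3]=[O:1])=[O:8])cc1.C[C:7]#[C:4]C>>C[c:7]1[o:8][c:9](-c2ccccc2)[cH:2][c:3](=[O:1])[c:4]1C` lie, how does that go with the reaction energy, and where does this step stand among its like?

Two bonds have to be made, O8-C7 and C3-C4, and no bond has to be broken outright; what has to give way is multiple-bond character. O8-C9 drops to a single bond. C2-C3 drops to a single bond. C7-C4 drops from a triple to a double bond. C9-C2 rises to a double bond.

The step drawn here, read from left to right, is a [4+2] cycloaddition of an alpha-oxoketene with an alkyne to a 4H-pyran-4-one.

The alpha-oxoketene `[O:1]=[C:3]=[CH:2][C:9](=[O:8])c1ccccc1` brings the chain O8, C9, C2, C3. O8 is the carbonyl oxygen of a ketone, double-bonded to C9. C9 carries a phenyl group directly on the reacting atom, and that ring stays unchanged throughout the step. C2 stands between C9 and C3 and carries one hydrogen. C3 is the central carbon of the ketene unit, with a double bond to C2 on one side and a double bond to O1 on the other; it carries no hydrogen and no carbon substituent beyond C2.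

The alkyne `C[C:7]#[C:4]C` brings C7 and C4, joined by the triple bond, with one methyl group on each of them. The two ends of the alkyne bear the same group as drawn.

The product is `C[c:7]1[o:8][c:9](-c2ccccc2)[cH:2][c:3](=[O:1])[c:4]1C`. Its central ring has six members, one of them an oxygen. Going round that ring, the atoms are O8, C7, C4, C3, C2 and C9. O8 now has two single bonds, one to C9 and one to C7. C7 and C4 keep their methyl groups and are joined by a double bond. C3 now has C4 and C2 as its ring neighbours, and O1 stands outside the ring as a carbonyl oxygen on C3; O1-C3 is drawn double on both sides of the reaction. C9 keeps its phenyl group and C2 keeps its hydrogen, and these two atoms are now joined by a double bond.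

How far a bond has come means the share that it has made of its change in Wiberg bond order between the path's two ends; energies are electronic, at B3LYP-D3(BJ)/def2-SVP, in the gas phase, counted from the complex of the two partners. The step has a barrier of 19.1 kcal/mol and a reaction energy of -55.7 kcal/mol. At the saddle point O8-C7 measures 2.38 Å (bond order 0.11) and C3-C4 measures 1.88 Å (bond order 0.46). The 102 steps of its class, computed alike, have a median of 24% for how far the two forming bonds have come at the saddle point, and eight of ten lie between 15% and 27%; here it is 27% on the mean: this step lies at the upper edge of that span, within a point of its end. These steps split at their median reaction energy, -58.8 kcal/mol: the more downhill half has its saddle points at a median of 21%, the other half at 26%: in this class the bonds have come less far at the saddle points of the more downhill steps; this step is of the less downhill half. Three classes, computed alike and ordered by their median reaction energies, each with that median and, behind it, the median of how far the bonds have come at its saddle points: this step's own class, 102 steps: -58.8 kcal/mol, 24%; 90 steps of the kind a [3,3]-sigmatropic rearrangement of an allylic imidate to an amide (the Overman type): -19.1 kcal/mol, 45%; 70 steps of the kind a 1,5-electrocyclisation of a vinyldiazo compound to a 3H-pyrazole: -2.4 kcal/mol, 41%. In 0 of every 100 steps of this step's class the bond that stands in O8-C7's place is further along at the saddle point than the one in C3-C4's, in 81 the other way round; in 19 the two are level or no call can be made; in this step C3-C4 is the further along. A next step of this step's class has 9 points to allow for around the class's median: eight of ten or more of its steps keep within that; less far the more downhill that next step is. At the more reliable ωB97M-V/def2-TZVP the median reaction energy for the 1,5-electrocyclisation of a vinyldiazo compound to a 3H-pyrazole would be about -9 kcal/mol in place of -2.4 kcal/mol.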